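`c1ccc(O[C@@H:9]([CH2:6][CH:3]=[CH2:5])[CH:7]=[CH2:4])cc1>>c1ccc(O/[CH:9]=[CH:7]\[CH2:4][CH2:5][CH:3]=[CH2:6])cc1`

`C1COC([C@@H:9]([CH2:6][CH:3]=[CH2:5])[CH:7]=[CH2:4])O1>>C1COC(/[CH:9]=[CH:7]\[CH2:4][CH2:5][CH:3]=[CH2:6])O1`

Each of the two reactions drawn here, read from left to right, is a Cope rearrangement.

The single change between the two structures is the group on C9: the phenoxy member carries a phenyl ring joined through oxygen, and the 1,3-dioxolan-2-yl member carries a five-membered ring of three carbons and two oxygens, joined through the carbon between the two oxygens. Each reactant is a hexadiene: the chain C5, C3, C6, C9, C7, C4 has a double bond at each end, C5-C3 and C7-C4, and C9 also bears one hydrogen. In both members, C5-C4 forms between the two terminal methylene carbons, and C6-C9 breaks. C3-C6 rises to a double bond, C9-C7 rises to a double bond, and C5-C3 and C7-C4 each drop to a single bond. The varied group sits on a reacting atom: C9 loses its bond to C6 and becomes one end of the double bond to C7. Each product is an open-chain diene with a terminal double bond at C3-C6, a two-carbon link through C5 and C4, and the varied group on C9, drawn cis to C4 across the double bond. The phenyl ring and the five-membered ring both stay intact.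

The numbers compared are electronic energies in the gas phase; both members' barriers are counted from the reactant at its lowest located minimum; each structure is the one optimised at B3LYP-D3(BJ)/def2-SVP, whatever the level of its energy; two barriers that lie 1.0 kcal/mol or less apart count as too close to call.

At M06-2X/def2-TZVP one finds a barrier of 36.0 kcal/mol for the phenoxy member and of 37.2 kcal/mol for the 1,3-dioxolan-2-yl member: the phenoxy member has the lower barrier, by 1.2 kcal/mol.

At ωB97M-V/def2-TZVP the calculation gives 38.4 kcal/mol for the phenoxy member and 39.4 kcal/mol for the 1,3-dioxolan-2-yl member: the two lie 1.0 kcal/mol apart, too close to call.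

Between M06-2X/def2-TZVP and ωB97M-V/def2-TZVP the two barriers move by +2.4 kcal/mol (the phenoxy member) and +2.2 kcal/mol (the 1,3-dioxolan-2-yl member); taken as the 1,3-dioxolan-2-yl member's barrier less the phenoxy member's, the gap is +1.2 kcal/mol at M06-2X/def2-TZVP and +1.0 kcal/mol at ωB97M-V/def2-TZVP, a move of 0.2 kcal/mol.

Taking the counted pairs of the class together, 249 pairs of 192 reactions, the sizes of the moves have these medians: 2.4 kcal/mol for a barrier, 0.3 kcal/mol for a gap; for eight of ten gaps the move is 0.5 kcal/mol or less; of the 147 pairs whose gap is called at M06-2X/def2-TZVP, the order at ωB97M-V/def2-TZVP is the same in 133, the reverse in none and too close to call in 14; this pair is one of those counted.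

Where a further pair of the class comes in, carry the gap over from M06-2X/def2-TZVP to ωB97M-V/def2-TZVP unchanged and allow 0.5 kcal/mol, which covers eight cases of ten; a single barrier is another matter: its median move, 2.4 kcal/mol, is at least twice the gap's, 0.3 kcal/mol; these numbers leave aside how near either level comes to the truth.

For this pair the gap's move is 0.2 kcal/mol: within the 0.5 kcal/mol that covers eight cases of ten; the pair's order, called at M06-2X/def2-TZVP, comes too close to call at ωB97M-V/def2-TZVP.

How often such an estimate holds was counted on some computed cases of the class; for further cases it may hold less often.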